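I start with what is drawn. The sulfur partner is `C/[C:5](CC#N)=[S+:1]\[O-:4]`. C5 carries a methyl group and a cyanomethyl group, and it is double-bonded to S1. S1 bears a positive formal charge. O4 is bonded to S1 and bears a negative formal charge. The reacting atoms of this partner are C5, S1 and O4, in that chain. The other partner is `c1coc([C:7]#[CH:3])n1`. Its triple bond joins C7 and C3. C7 carries an oxazole ring, attached through the ring carbon between oxygen and nitrogen. C3 carries a single hydrogen.

Now the product: `C[C@:5]1(CC#N)[S:1][O:4][CH:3]=[C:7]1c1ncco1`. I read its new ring atom by atom. C5 is bonded to S1, S1 to O4, O4 to C3, C3 to C7, and C7 back to C5. That is a ring of five atoms. The pairing is clear from the labels. The carbon with the oxazole ring, C7, meets C5. The carbon with the hydrogen, C3, meets O4. C5 now has four different neighbours, and the drawing marks its configuration. Both formal charges are gone. The cyano group and the oxazole ring are drawn the same on both sides.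

I list the changes. C5-C7 forms. O4-C3 forms. C5-S1 drops to a single bond. C7-C3 goes from the drawn triple bond to a drawn double bond.

The step drawn here, read from left to right, is a 1,3-dipolar cycloaddition of a sulfine (a thiocarbonyl oxide) to an alkyne.

Three things are open. How high is the barrier? Where on the path does the transition state lie? Do the two new bonds change together or one after the other?

I fix the terms. Barriers are counted from the complex of the two partners; unless something else is named they are given in electronic energy, in the gas phase, at B3LYP-D3(BJ)/def2-SVP. For the bonds, the bond orders are of Wiberg's kind, in the IAO basis and the charges are IAO charges.

I take the height of the climb. The calculation gives a barrier in electronic energy above the complex of the two partners at B3LYP-D3(BJ)/def2-SVP in the gas phase that comes to 19.2 kcal/mol. Beside it stands a barrier in electronic energy above the complex of the two partners at ωB97M-V/def2-TZVP//B3LYP-D3(BJ)/def2-SVP in the gas phase that comes to 26.9 kcal/mol.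

Now the place of the saddle point. The transition state comes at 37% of the stretch of the path in which the bonds change. There I look at C5 and C7, and at O4 and C3: what distance separates each pair, and what bond order it has. At 37% of the stretch of the path in which the bonds change the electronic energy at B3LYP-D3(BJ)/def2-SVP in the gas phase is 19.2 kcal/mol above the complex of the two partners, with C5-C7 at 2.43 Å (bond order 0.26), O4-C3 at 1.97 Å (0.39). Judged by how far the bond changes have come, the transition state is early.

Next, the timing of the two new bonds. I track each one to the midpoint of its own change. C5-C7 reaches half of its change at 53% of the stretch of the path in which the bonds change, and O4-C3 reaches half of its change at 48% of that stretch. Along the path the bonds change in one stage.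

One more look at the same two pairs of atoms. What do C5-C7 and O4-C3 look like near the close of the stretch? At 97% of the stretch of the path in which the bonds change the electronic energy at B3LYP-D3(BJ)/def2-SVP in the gas phase is 35.6 kcal/mol below the complex of the two partners, with C5-C7 at 1.70 Å (bond order 0.91), O4-C3 at 1.37 Å (1.08). The point at 97% of that stretch is not the path's end: its energy stands 23.1 kcal/mol above the minimum at the product end of the path. The step carries a -58.7 kcal/mol reaction energy in electronic energy between the minima at the two ends of the path at B3LYP-D3(BJ)/def2-SVP in the gas phase. A basis as small as def2-SVP describes oxidised sulfur poorly. This step's reaction energy is better taken from ωB97M-V/def2-TZVP, which on the same geometries gives -50.5 kcal/mol.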